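Which bonds change in the step drawn here, and how high is its barrier?

In `Clc1ccc([S@:1]([CH2:5][CH:2]=[CH2:4])=[O:3])cc1>>Clc1ccc([S:1][O:3][CH2:4][CH:2]=[CH2:5])cc1`, the sulfur S1 of the reactant carries three groups: the oxygen O3 by a drawn double bond, a benzene ring with a chlorine para to S1, and a three-carbon chain attached through the methylene carbon C5. C5 is joined to the methine carbon C2, and C2 is joined by a double bond to the methylene end C4. S1 is drawn as a stereocentre with a defined configuration. The chain bears no substituent, and neither structure carries a formal charge as drawn.

As drawn, from left to right, this step is a [2,3]-sigmatropic rearrangement of an allylic sulfoxide or selenoxide (the Mislow-Evans type).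

The bond C5-S1 breaks, and the new bond C4-O3 forms. C2-C5 rises to a double bond, and C4-C2 drops to a single bond. S1-O3 drops to a single bond. At the saddle point the reacting atoms S1, O3, C4, C2 and C5 form a ring of five atoms. No hydrogen changes its place: C4 and C5 each carry two hydrogens on both sides of the arrow, and C2 carries one. None of the bonds of the benzene ring changes, and the chlorine stays where it is drawn.

The product is an isomer of the reactant. Its new feature is the link from S1 through O3 to C4, with C5 now a methylene end of the double bond. S1 bears the benzene ring and O3 and is no longer a stereocentre.

Electronic energies in the gas phase, barriers from the reactant at its lowest located minimum; both levels on geometries from B3LYP-D3(BJ)/def2-SVP. This step's barrier is 11.4 kcal/mol at B3LYP-D3(BJ)/def2-SVP and 17.4 kcal/mol at B3LYP-D3(BJ)/def2-TZVP: it moves by +6.0 kcal/mol. Among the 63 steps of its class computed alike the median move is +5.6 kcal/mol; between +2.4 kcal/mol and +6.9 kcal/mol lie eight of ten: this step lies inside that span. A next step of this class computed alike: its barrier at B3LYP-D3(BJ)/def2-SVP plus the class's median, give or take 3.2 kcal/mol, is what to expect at B3LYP-D3(BJ)/def2-TZVP: it held in eight of ten or more of these steps. On this step itself 11.4 kcal/mol with the median added gives 17.0 kcal/mol, 0.4 kcal/mol from the 17.4 kcal/mol at B3LYP-D3(BJ)/def2-TZVP: within that allowance; without the median added the miss is 6.0 kcal/mol; this step is itself among the 63 steps counted.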